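The bonds that have to be broken in `CC(=O)O[C:7]1=[C:2](C)[CH2:9][N:8]=[N:5][CH2:6]1>>CC(=O)O[C:7]([C:2](C)=[CH2:9])=[CH2:6].[N:8]#[N:5]` are C9-N8 and C6-N5, and each bond to be made is a further bond between atoms already joined: C9-C2, C7-C6 and N5-N8. As drawn, from left to right, this step is a retro-Diels-Alder loss of dinitrogen from a 3,6-dihydropyridazine to a diene. The reactant is a six-membered ring of four carbons and two nitrogens, and the ring runs C7, C2, C9, N8, N5, C6 and back to C7. Two of its ring bonds are double as drawn: C2-C7 between two carbons and N5-N8 between the nitrogens. The other four ring bonds are single. C9 and C6 are methylene carbons: C9 stands between C2 and N8, and C6 stands between C7 and N5. C2 bears a methyl group. C7 bears an acetate group through the single-bonded ester oxygen, and the atoms of that group carry no reacting labels. Neither nitrogen bears a substituent. The drawing states which bonds differ between its two sides and leaves their sequence open. Breaking C9-N8 and C6-N5 opens the ring at two places and separates N8 and N5 from the chain of four carbons C9, C2, C7 and C6. C9-C2 rises to a double bond, C7-C6 rises to a double bond, and C2-C7 drops to a single bond. N5-N8 rises to a triple bond in dinitrogen, the second product. The new diene is open-chained, with C9 and C6 as its two terminal methylene ends, the methyl group on C2 and the acetate group on C7.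

In this class one molecule passes through the saddle point; level, geometries and harmonic frequencies: B3LYP-D3(BJ)/def2-SVP, gas phase; both barriers count from the reactant at its lowest located minimum. Zero-point energy is what a molecule's vibrations keep at absolute zero; a barrier takes in its change from starting point to saddle point. A correction of -2.0 kcal/mol leads from 11.9 kcal/mol in electronic energy to 9.9 kcal/mol with zero-point energy. Four in five of 337 counted reactions of the class show a correction from -2.0 kcal/mol to -1.6 kcal/mol, median -1.8 kcal/mol. Among these reactions a correction of -1.8 kcal/mol brought the electronic barrier to the one with zero-point energy, within a margin of 0.2 kcal/mol, in at least four cases in five. For this reaction the median correction gives 10.1 kcal/mol, the computed barrier 9.9 kcal/mol: a gap of 0.2 kcal/mol, inside the margin.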